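`CCC(=O)c1cccc[c:4]1[O:8]/[C:9](C)=[N:2]/C>>CCC(=O)c1cccc[c:4]1[N:2](C)[C:9](C)=[O:8]`

`C/[N:2]=[C:9](\C)[O:8][c:4]1ccccc1C1CC1>>C[N:2]([C:9](C)=[O:8])[c:4]1ccccc1C1CC1`

The two reactions shown share their class: either one, taken from left to right as drawn, is a Chapman rearrangement.

The single change between the two reactions is one ring substituent: the propanoyl member carries a propanoyl group where the cyclopropyl member carries a cyclopropyl group. In the propanoyl group, a carbonyl carbon bearing an ethyl group is bonded to the benzene ring. The cyclopropyl group is a three-membered carbon ring, bonded to the benzene ring through one of its carbons.

On the left-hand side of each reaction stands a single molecule in which the ring carbon C4 bears O8 and O8 is bonded to C9. C9 carries a methyl group and a double bond to N2, and N2 carries a methyl group of its own. On the right-hand side stands an amide, in which N2 is bonded to C4, to C9 and to its methyl group, and C9 carries a double bond to O8.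

In both reactions, C4-N2 is the new bond of the right-hand side, and C4-O8 is lost. O8-C9 rises to a double bond, and C9-N2 drops to a single bond.

The changed group stands on none of the atoms whose bonds change. On both sides, it stands on the ring carbon next to C4. That ring carbon is two bonds from O8 on the left-hand side and two bonds from N2 on the right-hand side.

The structures of reactants and products were optimised once, at B3LYP-D3(BJ)/def2-SVP, and their harmonic frequencies come from that level too; lower means more negative or less positive, and a lower member is named only where the two differ by more than 1.0 kcal/mol; right-hand side less left-hand side, taken between the reactant and the product, each at its lowest located minimum: that is either member's reaction energy; what is compared throughout is the reaction energy at B3LYP-D3(BJ)/def2-SVP in the gas phase; in the zero-point-corrected energy each molecule's electronic energy is raised by the zero-point energy of its harmonic vibrations.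

In electronic energy the reaction energy of the propanoyl member is -19.5 kcal/mol and that of the cyclopropyl member -21.4 kcal/mol, so that the cyclopropyl member lies 1.9 kcal/mol lower.

The propanoyl member has a reaction energy of -18.8 kcal/mol in the zero-point-corrected energy, the cyclopropyl member one of -20.7 kcal/mol: a difference of 1.9 kcal/mol, and the cyclopropyl member lies lower.

Subtracting the propanoyl member's reaction energy from the cyclopropyl member's gives the energy of a formal exchange: the cyclopropyl member's reaction forwards, the propanoyl member's backwards.

The shifts from electronic energy to the zero-point-corrected energy are +0.7 kcal/mol (the propanoyl member) and +0.7 kcal/mol (the cyclopropyl member); the difference is -1.9 kcal/mol both times: unchanged to the tenth.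

From 132 reactions of this class 178 pairs were formed and counted: one reaction energy shifts by 0.6 kcal/mol and a pair's difference by 0.1 kcal/mol (median sizes); in eight pairs out of ten the difference changes by 0.2 kcal/mol at most; a lower member can be named in electronic energy in 67 pairs: in the zero-point-corrected energy the same member is lower in 63, the other in none, and the call is too close in 4; this pair was itself counted.

For one more pair from the class, the difference in the zero-point-corrected energy can be put equal to the one in electronic energy, a rule that is off by 0.2 kcal/mol or less eight times out of ten; the ranking is kept in 63 of 67 ranked pairs; for a single reaction energy the median shift is 0.6 kcal/mol, two times the difference's 0.1 kcal/mol or more; the accuracy of the harmonic treatment is not what these counts test.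

In this pair the difference is the same to the tenth at both settings, within the rule's 0.2 kcal/mol; in electronic energy as in the zero-point-corrected energy, the lower reaction energy belongs to the cyclopropyl member.

How often such an estimate holds was counted on some computed cases of the class; for further cases it may hold less often.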